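`[CuH:3]<-1(<-[CH:2](CNC(NNC(=O)Cc2nc3c([nH]c2=O)cccc3)=S)=[CH2:4]1)<-[C:5]1N(c2c(C)cccc2C)C=CN1c1c(C)cccc1C`

Begin with the groups that sit on the metal. Cu3 carries the hydrogen H3, the alkene carbons C2 and C4 in one side-on hold, and the ring carbon C5, which stands between nitrogen atoms. Here is the step. `[CuH:3]<-1(<-[CH:2](CNC(NNC(=O)Cc2nc3c([nH]c2=O)cccc3)=S)=[CH2:4]1)<-[C:5]1N(c2c(C)cccc2C)C=CN1c1c(C)cccc1C>>[Cu:3]([C@@H:2]([CH3:4])CNC(NNC(Cc1nc2ccccc2[nH]c1=O)=O)=S)<-[C:5]1N(c2c(C)cccc2C)C=CN1c1c(C)cccc1C`. In the starting complex Cu3 holds a dixylyl imidazolylidene carbene. The rest of the molecule hangs on C2 as a chain with a thiourea and a hydrazide in it, and that chain ends in a fused ring system.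

What happens to these groups? The step is the shift of a hydride from copper to the end carbon of a bound alkene. Which atoms carry the change? In the drawing C4-H3 forms, and Cu3-H3 and Cu3-C4 break. Cu3-C2 and Cu3-C5 stay in place, and in the end drawing C4 is a methyl group that holds the former H3. This is one step of the cycle, from a complex treated as already formed.

The drawing still leaves some questions open. Which way does the hydrogen add? The drawing set the direction of addition, the calculation did not find it, and the direction with Cu3 on C4 is not covered here. Was any other site on the chain tried? No other reactive group of the molecule was tested. What spin does the complex carry? All three points were calculated as singlets.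

Now you can follow the shape. OrbMol v2 (a neural network potential) gave the geometries and energies; OrbMol v2 was fitted to ωB97M-V/def2-TZVPD, and a small network taught at that level on like steps corrected energies and geometries alike. Take the copper bonds first. Cu3-H3 runs from 1.56 Å before the step to 1.60 Å in the transition state. Cu3-C4 passes from 2.01 Å before the step to 2.00 Å at the saddle point. Then turn to the carbon that receives H3. C4-H3 measures 1.61 Å in the transition structure. What about the alkene itself? C2-C4 is 1.39 Å before the step and 1.45 Å in the transition state. And the carbene on the metal? Cu3-C5 reads 1.91 Å in the transition structure. What can you say of the shape after the step? Bond lengths at the end are left out, as too few were checked.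

Last come the energies. Gas-phase electronic energy is meant, measured from the first minimum. Going up to the saddle point costs a 13.0 kcal/mol barrier. The barrier belongs to one initial conformer. Counted from the start, the final form is 20.3 kcal/mol lower. The same saddle point carries a barrier that comes to 33.3 kcal/mol for the way back. What do these energies leave aside? Electronic energies include no zero-point energy, while a hydrogen moves in this step.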